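`[RhH:1]<-1(<-[CH2:4]=[CH:3]1[C@@]1([C@@H](C)[C@]2(C)CC[C@@H](C)[C@@]2(C(=O)C1)C(OC)=O)O)(<-[P](C)(C)C)(<-[C-]#[O+])<-[C-]#[O+]`

We begin with what stays put on both sides of the step: a six-membered ring fused to a five-membered ring, with three methyl groups on the frame, a ketone, a methyl ester and a tertiary alcohol, whose carbon holds C3 throughout. Here is the step: `[RhH:1]<-1(<-[CH2:4]=[CH:3]1[C@@]1([C@@H](C)[C@]2(C)CC[C@@H](C)[C@@]2(C(=O)C1)C(OC)=O)O)(<-[P](C)(C)C)(<-[C-]#[O+])<-[C-]#[O+]>>[Rh:1](<-[C-]#[O+])(<-[C-]#[O+])([C@H:3]([C@]1(O)[C@H]([C@@]2(CC[C@@H](C)[C@@]2(C(=O)C1)C(=O)OC)C)C)[CH3:4])<-[P](C)(C)C`

A neural network potential named OrbMol v2 produced energies and coordinates. We read the metal first. The ligands of Rh1 at the start include trimethylphosphine and two carbon monoxide ligands. Beside them sit H1 and the side-on alkene C3-C4, the end of the arm that hangs from the alcohol carbon. On the far side of the step, those ligands are all still in place, C3 is held to Rh1 by a single bond, and C4 has become a methyl group on C3. As drawn, the step is an insertion of an alkene into a rhodium-hydrogen bond that gives the branched alkyl. In the drawing C4-H1 forms while Rh1-H1 and Rh1-C4 break. At the start the alkene lies across the line from Rh1 to H1, so its turn is part of the climb. This is one step of the cycle, from a complex taken as already formed.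

What does the drawing leave open? How far has H1 travelled toward C4 at the top of the climb, how much of its hold on Rh1 remains there, and what is left of the alkene? How tall is the climb, and where does the step end relative to its start?

We take the shape point by point. In the reactant form Rh1-H1 is 1.56 Å, at the transition state 1.62 Å, and at the saddle point C4-H1 is 1.60 Å, in the product form 1.09 Å. Rh1-C4 is 2.27 Å at the transition state, and at the saddle point Rh1-C3 measures 2.18 Å. In the reactant form C3-C4 is 1.40 Å, at the saddle point 1.42 Å, in the product form 1.54 Å. At the saddle point the angle C3-Rh1-H1 comes to 78°, and the angle Rh1-H1-C4 measures 89° in the transition structure.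

Now we turn to the energies. OrbMol v2 was fitted to ωB97M-V/def2-TZVPD, and a small network trained at this level on like steps corrected the electronic energies. One arrangement of the ligands was computed. Gas-phase electronic energy is meant, measured from the starting form. On that scale, we find a climb of 14.9 kcal/mol to the saddle point. The barrier comes from a single starting conformer. The end lies 1.4 kcal/mol below the start. Electronic energies hold no zero-point energy, and a hydrogen moves in this step.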